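The groups at the reacting atoms can be read straight off the reaction as drawn: `COC(=O)[C@:9]12[C@@H](c3ccco3)C[C@H:3]([CH:2]=[CH:8]1)[O:5][C:1]2=O>>COC(=O)[C:9]1=[CH:8][CH:2]=[CH:3]C[C@@H]1c1ccco1.O=[C:1]=[O:5]`. As drawn, from left to right, this step is a retro-Diels-Alder loss of carbon dioxide from the bicyclic adduct of a 2-pyrone and an alkene. In the reactant, C9 and C3 are the two bridgehead carbons, and three bridges of two atoms each join them. C9 carries a methyl ester group and has no hydrogen, while C3 carries one hydrogen. The first bridge is the double bond between C8 and C2, each of these carbons bearing one hydrogen, with C8 bonded to C9 and C2 bonded to C3. The second bridge is the lactone unit: C1 bears a carbonyl oxygen and is bonded to C9 on one side and to O5 on the other, and O5 is bonded to C3. The third bridge is a pair of saturated carbons, a methylene group on C3 and, on C9, a ring carbon bearing a furan ring attached through the carbon next to the furan oxygen. Two bonds break, C9-C1 and C3-O5, and both belong to the lactone bridge. That bridge leaves as carbon dioxide, `O=[C:1]=[O:5]`, in which O5-C1 rises to a double bond. What remains, `COC(=O)[C:9]1=[CH:8][CH:2]=[CH:3]C[C@@H]1c1ccco1`, is a six-membered carbon ring in which C9-C8 rises to a double bond, C2-C3 rises to a double bond, and C8-C2 drops to a single bond. The methyl ester group now stands on a carbon of the new diene. On geometries from B3LYP-D3(BJ)/def2-SVP throughout: electronic energies in the gas phase, with barriers from the reactant at its lowest located minimum. The barrier of this step: 30.8 kcal/mol at B3LYP-D3(BJ)/def2-SVP; 37.5 kcal/mol at ωB97M-V/def2-TZVP; the move, +6.7 kcal/mol. The class's own record, 244 steps computed alike: a median move of +6.9 kcal/mol, eight of ten from +6.3 kcal/mol to +7.3 kcal/mol: this step lies inside that span. What carries over to a next step computed alike is the barrier at B3LYP-D3(BJ)/def2-SVP plus the class's median, with an allowance of 0.6 kcal/mol, as an estimate of the barrier at ωB97M-V/def2-TZVP: the sum lay that near in eight of ten or more of the steps counted. Left as it stands, this step's 30.8 kcal/mol at B3LYP-D3(BJ)/def2-SVP lies 6.7 kcal/mol from its barrier at ωB97M-V/def2-TZVP; once the median is added the distance is 0.2 kcal/mol (the sum: 37.7 kcal/mol): within the allowance. This step belongs to the 244 steps counted.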